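Two bonds to make and one to break in `c1cc([N:6]=[C:10]=[N:8]c2ccncc2)ccn1.[O:9]=[CH:7][OH:4]>>c1cc([NH:6]/[C:10](=[N:8]/c2ccncc2)[O:9][CH:7]=[O:4])ccn1`: N6-H4 and C10-O9 form, and O4-H4 breaks.

As drawn, from left to right, this step is an addition of a carboxylic acid to a carbodiimide over a ring of six, giving the O-acylisourea.

On the left stand two molecules. One is the carbodiimide, a chain of three atoms, N6, C10 and N8, with a pyridine ring on each end, joined through the ring carbon opposite the ring nitrogen. As drawn, its two ends are alike. The other is formic acid, in which C7 is the acid carbon, O9 the carbonyl oxygen, O4 the hydroxyl oxygen and H4 the acidic hydrogen. Neither molecule carries a formal charge.

On the right stands a single molecule that holds all the atoms of both. The drawing now tells the two nitrogens apart: N6 bears the former H4, and N8 bears no hydrogen. N6-C10 drops to a single bond, which leaves N6 with three partners: its pyridine ring, C10 and the former H4. C10 has taken on O9, the atom that was the carbonyl oxygen of the acid. O9-C7 drops to a single bond, and O9 now bridges C10 and C7. O4 has lost H4. C7-O4 rises to a double bond, which makes O4 the carbonyl oxygen of a formyl group on O9.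

A reaction energy here is the product side's energy less the reactant side's, taken between the separate, relaxed molecules of the two sides; the class is one in which two molecules become one; a single level serves throughout, B3LYP-D3(BJ)/def2-SVP in the gas phase, for geometries and harmonic frequencies too; each species counts as an ideal gas at 1 atm, 298.15 K; what is called the entropy term is minus the temperature times the change of entropy: plus where entropy is lost, minus where it is gained. This step's reaction energy: -20.2 kcal/mol in electronic energy, -4.4 kcal/mol in free energy; the correction is +15.8 kcal/mol. The entropy term alone comes to +13.6 kcal/mol: the product is one molecule where two moved and turned freely, and that motion is now vibration; zero-point energy and thermal enthalpy make up the other +2.2 kcal/mol of the correction. For the 30,148 computed steps of whatever class in which two molecules become one, the largest with 28 non-hydrogen atoms, the median correction is +18.1 kcal/mol, four in five from +16.0 kcal/mol to +19.8 kcal/mol; where no class is known, the rule by the count of molecules serves: add 18.1 kcal/mol to the electronic reaction energy and keep a margin of 2.1 kcal/mol. That margin comes from the classes counted, most of them cycloadditions, and does not hold for every class: many steps that join two molecules add only about 15 kcal/mol. For the 71 steps counted in this class alone the correction has a median of +15.3 kcal/mol and spans +14.6 kcal/mol to +16.4 kcal/mol in four cases of five; this step lies inside that range. The reaction energy in free energy of a further step of this class is estimated as its electronic reaction energy plus 15.3 kcal/mol, the margin being 1.1 kcal/mol, that range's farthest reach from its median, which covers at least four in five of the counted steps; such a margin covers the correction alone and says nothing of how accurate either reaction energy is. The rule by the count of molecules, worked on this step, gives -2.1 kcal/mol where the calculation has -4.4 kcal/mol: 2.3 kcal/mol apart, outside that rule's margin of 2.1 kcal/mol. Worked with the class's median, -20.2 kcal/mol plus 15.3 kcal/mol comes to -4.9 kcal/mol, which lies 0.5 kcal/mol from the computed -4.4 kcal/mol, inside the class's margin of 1.1 kcal/mol; on this step the class's rule is the closer of the two.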